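In `C1CO[B:6]([CH2:7][CH:8]=[CH2:3])O1`, boron B6 carries two ring oxygens and one carbon, the methylene C7. C7 is bonded to C8, and C8 is double-bonded to the methylene end C3. The boron and its two oxygens lie in a five-membered ring, closed by two methylene carbons. The partner, `FC(F)(F)[CH:2]=[O:1]`, is trifluoroacetaldehyde: C2 bears the trifluoromethyl group and one hydrogen and is double-bonded to O1.

What stands on the other side? A single molecule, `FC(F)(F)[C@@H:2]([CH2:3][CH:8]=[CH2:7])[O:1][B:6]1OCCO1`, a cyclic borate ester.

The step drawn here, read from left to right, is an allylboration of an aldehyde.

Which bonds are new and which are gone? C3-C2 forms, B6-O1 forms, and C7-B6 breaks. O1-C2 drops to a single bond, C3-C8 drops to a single bond, and C8-C7 rises to a double bond.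

Which end of the three-carbon chain meets the aldehyde carbon? It is C3, the end with no bond to boron in the reactant. C7, the end that held B6, is a methylene of the terminal double bond in the product.

What surrounds the reacting atoms in the product? C2 carries four different groups: hydrogen, the trifluoromethyl group, O1 and C3. It is drawn with one configuration. B6 is bonded to three oxygens, O1 and the two of the ring.

Only the level of the energy changes: the geometries are those of B3LYP-D3(BJ)/def2-SVP; by reaction energy is meant the difference between the separate, relaxed molecules of the two sides; the comparison is of electronic energies in the gas phase.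

This step's reaction energy reads -54.5 kcal/mol at M06-2X/def2-TZVP and -51.1 kcal/mol at ωB97M-V/def2-TZVP; that is a shift of +3.4 kcal/mol.

For this class (98 counted steps), the shift has a median of +2.6 kcal/mol, eight of ten from +2.1 kcal/mol to +3.1 kcal/mol; this step, one of those counted, lies over that span.

As to a further step of the class, the reaction energy at ωB97M-V/def2-TZVP is estimated as the one at M06-2X/def2-TZVP plus 2.6 kcal/mol, give or take 0.5 kcal/mol, as far as that span reaches from the median; the margin tells how well the one level can stand in for the other in this class, not how accurate either is.

Applied to this step, the rule turns -54.5 kcal/mol into -51.9 kcal/mol (plus 2.6 kcal/mol), where ωB97M-V/def2-TZVP gives -51.1 kcal/mol, 0.8 kcal/mol away, outside the margin.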